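`CC(=O)[N-:4][N+:3](C)=[CH2:6].C=CC[CH:8]=[CH2:9]`

Begin with what has to be made. C6-C9 forms and N4-C8 forms; these are the new bonds, and nothing in the drawing is marked as breaking. The partners are `CC(=O)[N-:4][N+:3](C)=[CH2:6]` and `C=CC[CH:8]=[CH2:9]`. In the former, C6 is a methylene carbon drawn with a double bond to the positively charged N3, and N4, the neighbour of N3, carries the formal negative charge and the acetyl group. In the latter, C9 is the methylene end of one alkene and C8 is its inner carbon, which bears the allyl chain. The product is `C=CC[C@H:8]1[N:4](C(C)=O)[N:3](C)[CH2:6][CH2:9]1`. Its ring is five-membered: two nitrogens and three carbons. C6-N3 drops to a single bond, and C9-C8 drops to a single bond. The calculation finds an exo transition state.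

The drawing says nothing about distances, energies or timing. So there are questions. Where do the reacting atoms stand at the start of the stretch in which the bonds change? How high is the barrier, and where on the path does the transition state lie? Does the path run through one stage or several? Where does each new bond reach the midpoint of its change? What is left to be done at the end?

Two conventions have to be fixed beforehand. On energies: unless something else is named, an energy here is an electronic energy at B3LYP-D3(BJ)/def2-SVP in the gas phase, and a barrier is counted from the complex of the two partners. On bonding: the bond orders are of Wiberg's kind, in the IAO basis.

Look at the two pairs of atoms, C6 with C9 and N4 with C8, at the reactant end. 2% into the stretch of the path in which the bonds change, the electronic energy at B3LYP-D3(BJ)/def2-SVP in the gas phase stands at 2.6 kcal/mol above the complex of the two partners; C6-C9 is 2.86 Å long (bond order 0.05), N4-C8 is 2.73 Å long (0.05).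

What has to be known next is the top of the climb. The optimised saddle point gives a barrier in electronic energy above the complex of the two partners at B3LYP-D3(BJ)/def2-SVP in the gas phase that comes to 7.3 kcal/mol. A single-point energy on the same geometry yields a barrier in electronic energy above the complex of the two partners at ωB97M-V/def2-TZVP//B3LYP-D3(BJ)/def2-SVP in the gas phase that comes to 11.0 kcal/mol. As for its place, the transition state comes at 42% of the stretch of the path in which the bonds change, and judged by how far the bond changes have come, the transition state is early.

Is there any stop along the way? In the calculation, the path runs in one stage.

A sceptic then asks for each new bond separately. For the carbon-carbon bond, C6-C9 reaches half of its change at 50% of the stretch of the path in which the bonds change. For the nitrogen-carbon bond, N4-C8 reaches half of its change at 62% of that stretch.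

What remains is the product end, where the thing to check is the state of the ring bonds and the energy. 100% into the stretch of the path in which the bonds change, the electronic energy at B3LYP-D3(BJ)/def2-SVP in the gas phase stands at 29.4 kcal/mol below the complex of the two partners; C6-C9 is 1.55 Å long (bond order 0.98), N4-C8 is 1.64 Å long (0.88).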